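`CC(=O)[N:4]=[S@:2](c1cccc(Cl)c1)[CH2:8][C:1](C)=[CH2:9]`

C9-N4 has to be made and C8-S2 has to be broken in `CC(=O)[N:4]=[S@:2](c1cccc(Cl)c1)[CH2:8][C:1](C)=[CH2:9]>>CC(=O)[N:4]([CH2:9][C:1](C)=[CH2:8])[S:2]c1cccc(Cl)c1`.

The step drawn here, read from left to right, is a [2,3] rearrangement of an allyl sulfilimine to an N-allyl sulfenamide.

What is the molecule on the left? It is the sulfilimine. S2 carries three groups: a meta-chlorophenyl ring, the methylene carbon C8, and N4, to which it is drawn with a double bond. Besides S2, N4 bears only an acetyl group, joined through its carbonyl carbon. C8 is joined to C1, and C1 carries a methyl group and is drawn double to the terminal methylene carbon C9. S2 is drawn as a stereocentre.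

What is the molecule on the right? It is the sulfenamide. N4 has three neighbours here: the acetyl carbon, S2 and C9. S2 has two neighbours, N4 and a carbon of the chlorophenyl ring, each by a single bond, and it is drawn with no stereocentre. C9 is a methylene carbon between N4 and C1, and C8 is the terminal methylene carbon.

What happens to the three-carbon unit? Its link to the heteroatoms changes ends: it hangs from S2 through C8 on the left and from N4 through C9 on the right. C1-C8 rises to a double bond, and C9-C1 drops to a single bond. The nitrogen-sulfur bond is drawn double on the left and single on the right.

Electronic energies in the gas phase are used throughout; by reaction energy is meant the difference between the reactant and the product, each at its lowest located minimum; one set of geometries, optimised at B3LYP-D3(BJ)/def2-SVP, serves both levels.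

This step's reaction energy reads -25.7 kcal/mol at M06-2X/def2-TZVP and -23.9 kcal/mol at ωB97M-V/def2-TZVP: a shift of +1.8 kcal/mol.

Over 70 counted steps of this class, shifts run from +0.4 kcal/mol to +1.8 kcal/mol in eight cases of ten, with a median of +1.2 kcal/mol; this step is among those counted and lies at the upper end of that span.

As to a further step of the class, the class's rule gives that step's reaction energy at ωB97M-V/def2-TZVP as the one at M06-2X/def2-TZVP plus 1.2 kcal/mol, usually to within 0.8 kcal/mol, that span's farthest reach from its median; it is the shift's spread that the margin measures: how near either level comes to the true value is another matter; a margin of more than half the median (0.8 kcal/mol on 1.2 kcal/mol) leaves the sign of the shift settled in eight cases of ten and its size open between +0.4 kcal/mol and +1.8 kcal/mol: what carries over is which way, not how far.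

On this step: -25.7 kcal/mol plus 1.2 kcal/mol gives -24.5 kcal/mol; the value computed at ωB97M-V/def2-TZVP is -23.9 kcal/mol; the two values lie 0.6 kcal/mol apart, inside the margin; the rule aside, 1.8 kcal/mol separates the value at M06-2X/def2-TZVP from the value at ωB97M-V/def2-TZVP.

How often such an estimate holds was counted on some computed cases of the class; for further cases it may hold less often.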